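The question is how high the barrier of the step `C1CO[B:6]([CH2:9][CH:4]=[CH2:5])O1.c1coc([CH:2]=[O:3])n1>>c1coc([C@H:2]([CH2:5][CH:4]=[CH2:9])[O:3][B:6]2OCCO2)n1` is, and which choices fix the number quoted for it.

On the left, B6 carries two ring oxygens of a five-membered ring and the allyl group through C9. C9 is joined to C4, and C4 is double-bonded to the terminal C5. In the aldehyde, C2 carries O3 and sits directly on the oxazole ring. The step drawn here, read from left to right, is an allylboration of an aldehyde. C5-C2 forms, B6-O3 forms and C9-B6 breaks. C4-C9 rises to a double bond, C5-C4 drops to a single bond and O3-C2 drops to a single bond. The transition state holds a ring of six reacting atoms in the boat shape.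

The forecaster reasoned that the oxazole ring would draw density from the carbonyl and make C2 a better acceptor. It expected a barrier somewhat below that of a simple aliphatic aldehyde. The forecaster expected the boat to lie above a chair. The forecaster reasoned that a strong boron-oxygen bond would replace a weaker boron-carbon bond and that a carbon-carbon sigma bond would replace the carbonyl pi bond. From this one would expect a strongly exothermic step.

Throughout, energies are given in electronic energy at ωB97M-V/def2-TZVP//B3LYP-D3(BJ)/def2-SVP in the gas phase, unless something else is named, and a barrier is counted from the separated molecules. The calculation arrives at a barrier in electronic energy above the separated molecules at ωB97M-V/def2-TZVP//B3LYP-D3(BJ)/def2-SVP in the gas phase that comes to 11.0 kcal/mol. The blind forecast of 20.0 kcal/mol for the barrier in electronic energy above the separated molecules at ωB97M-V/def2-TZVP//B3LYP-D3(BJ)/def2-SVP in the gas phase was 9.0 kcal/mol too high.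

Adding the vibrations step by step, the first entry is a barrier in electronic energy with zero-point energy above the separated molecules at ωB97M-V/def2-TZVP//B3LYP-D3(BJ)/def2-SVP in the gas phase that comes to 12.5 kcal/mol. Enthalpy comes next, as a barrier in enthalpy above the separated molecules at ωB97M-V/def2-TZVP//B3LYP-D3(BJ)/def2-SVP in the gas phase that comes to 11.4 kcal/mol. Harmonic free energy brings a barrier in free energy (harmonic, 1 atm) above the separated molecules at ωB97M-V/def2-TZVP//B3LYP-D3(BJ)/def2-SVP in the gas phase that comes to 27.6 kcal/mol.

The treatment of low modes after Grimme places each vibration's entropy between that of a harmonic oscillator and that of a free rotor, closer to the rotor the softer the vibration, while zero-point energy and enthalpy stay harmonic. That treatment yields a barrier in free energy (low modes after Grimme, 1 atm) above the separated molecules at ωB97M-V/def2-TZVP//B3LYP-D3(BJ)/def2-SVP in the gas phase that comes to 27.5 kcal/mol. The change of standard state leads to a barrier in free energy (harmonic, 1 M) above the separated molecules at ωB97M-V/def2-TZVP//B3LYP-D3(BJ)/def2-SVP in the gas phase that comes to 25.7 kcal/mol. With both changes the answer is a barrier in free energy (low modes after Grimme, 1 M) above the separated molecules at ωB97M-V/def2-TZVP//B3LYP-D3(BJ)/def2-SVP in the gas phase that comes to 25.6 kcal/mol.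

Turning to the level of theory, keeping the structures of the saddle point and of the minima on both sides as B3LYP-D3(BJ)/def2-SVP gave them, the barrier in electronic energy above the separated molecules in the gas phase is 4.1 kcal/mol at B3LYP-D3(BJ)/def2-SVP, 5.2 kcal/mol at B3LYP-D3(BJ)/6-31G(d), 13.7 kcal/mol at ωB97X-D/6-311+G(d,p) and 11.0 kcal/mol at ωB97M-V/def2-TZVP. Going from B3LYP-D3(BJ)/def2-SVP to B3LYP-D3(BJ)/6-31G(d)//B3LYP-D3(BJ)/def2-SVP, in electronic energy in the gas phase, raises the barrier, counted from the separated molecules, by 1.1 kcal/mol. In the same comparison, going from B3LYP-D3(BJ)/def2-SVP to ωB97X-D/6-311+G(d,p)//B3LYP-D3(BJ)/def2-SVP, in electronic energy in the gas phase, raises the barrier, counted from the separated molecules, by 9.6 kcal/mol.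

The step leads to `C=CC[C@H](OB1OCCO1)c1ncco1`. The path closes with a reaction energy of -33.2 kcal/mol in electronic energy between the minima at the two ends of the path at ωB97M-V/def2-TZVP//B3LYP-D3(BJ)/def2-SVP in the gas phase. The same minima give a reaction energy of -29.9 kcal/mol in electronic energy between the minima at the two ends of the path at B3LYP-D3(BJ)/def2-SVP in the gas phase. The separate molecules give a reaction energy of -42.1 kcal/mol in electronic energy between the separate, relaxed molecules of the two sides at ωB97M-V/def2-TZVP//B3LYP-D3(BJ)/def2-SVP in the gas phase. The blind forecast of -28.0 kcal/mol for the reaction energy in electronic energy between the separate, relaxed molecules of the two sides at ωB97M-V/def2-TZVP//B3LYP-D3(BJ)/def2-SVP in the gas phase was 14.1 kcal/mol too high.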